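Reading the pair as drawn. The phenyl member starts from `c1ccc([CH:5]=[N+:3]=[N-:2])cc1`, the tert-butyl member from `CC(C)(C)[CH:5]=[N+:3]=[N-:2]`, and both meet acetylene, `C#C`. The one group that differs stands directly on C5, the carbon end of the diazo unit. The reaction of the phenyl member as drawn: `c1ccc([CH:5]=[N+:3]=[N-:2])cc1.[CH:7]#[CH:1]>>c1ccc([C@@H:5]2[N:3]=[N:2][CH:1]=[CH:7]2)cc1`. C5 is one of the atoms that takes a new bond. C5-C7 forms and N2-C1 forms in the same step, so a ring of five atoms closes. C5-N3 drops to a single bond, and C1-C7 drops from a triple to a double bond.

The forecaster reasoned that the phenyl ring would spread the negative charge on C5 and settle the diazo compound in energy. It argued that plain acetylene would offer nothing strong enough to override that. It expected bending at C5 to disturb the overlap with the ring, and it thought that would raise the distortion cost. The forecaster argued that a saturated alkyl group on C5 should raise the highest occupied orbital of the diazo compound and bring it closer to the empty orbital of acetylene. It reasoned that this group would have no conjugation to lose. The forecaster concluded that the tert-butyl member would have the lower barrier, and it guessed a size for the gap.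

Unless something else is named, barriers are counted from the separated molecules and given in electronic energy, in the gas phase, at ωB97M-V/def2-TZVP//B3LYP-D3(BJ)/def2-SVP. As to the direction, the blind forecast that the tert-butyl member would have the lower barrier holds: the barrier in electronic energy above the separated molecules at ωB97M-V/def2-TZVP//B3LYP-D3(BJ)/def2-SVP in the gas phase for the phenyl member, 15.8 kcal/mol, is higher than that for the tert-butyl member, 13.2 kcal/mol. The blind forecast of 2.5 kcal/mol for the gap by which the tert-butyl member would lie below the other, both barriers taken in electronic energy above the separated molecules at ωB97M-V/def2-TZVP//B3LYP-D3(BJ)/def2-SVP in the gas phase, came out 0.1 kcal/mol too small, which counts as a hit. In the calculation, the barrier in electronic energy above the separated molecules at ωB97M-V/def2-TZVP//B3LYP-D3(BJ)/def2-SVP in the gas phase of the tert-butyl member lies 2.6 kcal/mol below that of the phenyl member.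

Now the transition states. By bond order is meant the Wiberg bond order in the IAO basis, at B3LYP-D3(BJ)/def2-SVP. The varied group stands on C5. The bond to look at next is C5-C7, then N2-C1 at the other end of the diazo unit. The two members are about the same in the mean share of their change in bond order that the two forming bonds have made, the share of its change in bond order that C5-C7 has made and the share of its change in bond order that N2-C1 has made, all at the transition state. The transition state is early in both members. On how evenly the two new bonds form, the phenyl member has a synchronicity of 0.90 at the transition state of the phenyl member, and the tert-butyl member shows a synchronicity of 0.85 at the transition state of the tert-butyl member. Where the step ends, the calculation finds that the reaction energy in electronic energy between the separate, relaxed molecules of the two sides at ωB97M-V/def2-TZVP//B3LYP-D3(BJ)/def2-SVP in the gas phase for the phenyl member, -53.3 kcal/mol, is higher than that for the tert-butyl member, -59.8 kcal/mol. Last, the computed barriers once more: the barrier in electronic energy above the separated molecules at B3LYP-D3(BJ)/def2-SVP in the gas phase for the tert-butyl member, 9.8 kcal/mol, is lower than that for the phenyl member, 12.6 kcal/mol.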